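Notes to self on `C[NH:6][NH:7][C:9](C)(O)[CH3:5]>>C/[N:6]=[NH+:7]\[C-:9](C)O.[CH4:5]`. Reading the reactant `C[NH:6][NH:7][C:9](C)([CH3:5])O` as drawn: C9 carries a hydroxyl group, two methyl groups (one of them is C5) and the nitrogen N7. N7 is bonded to N6, and N6 carries a methyl group and the hydrogen H6. So the atoms C5, C9, N7, N6 and H6 sit in a chain, and H6 and C5 are its two tips. In the products, methane `[CH4:5]` holds H6 and C5, and `C/[N:6]=[NH+:7]\[C-:9](C)O` is drawn with a formal negative charge on C9 and a formal positive charge on N7. Bookkeeping: C9-C5 breaks, N6-H6 breaks, C5-H6 forms. At the transition state the reacting atoms form a ring of five atoms.

What would one expect with only the structures in hand? The forecaster reasoned that breaking an unactivated carbon-carbon single bond while a hydrogen moves onto the departing methyl group is intrinsically hard. It reasoned that overlap at the methyl carbon should be poor. The forecaster thought that the lone pair on N7 and the hydroxyl oxygen could push toward C9 and take something off the barrier. For the geometry, the forecaster pictured the methyl group detaching and swinging toward H6 across the ring, so that C9-C5 should be largely broken at the saddle point. The forecaster assumed that the loosened methyl group would act as a strong base toward H6, so that N6-H6 should be only moderately stretched.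

The RGD1 data set gives the saddle point and the energies: electronic energies at B3LYP-D3/TZVP in the gas phase, each side as the set optimised it, each molecule on its own. Ours, on the set's geometries, are the bond orders (Wiberg, IAO basis) and the IAO charges, at B3LYP-D3(BJ)/def2-SVP. The set assigned the saddle point to this reaction with a trained classifier, and it reports no path followed from it at a DFT level.

How long are the three bonds in the ring? The optimised saddle point has 1.44 Å for C5-H6 and 2.58 Å for C9-C5 and 1.27 Å for N6-H6 at the transition state. On the carbon-carbon distance: the forecast of 2.50 Å for C9-C5 came out 0.08 Å too short, which counts as a hit. The forecast of 1.20 Å for N6-H6 came out 0.07 Å too short, which counts as a hit.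

How far has each bond come? In shares of bond order, C9-C5 has made 75% of its change in bond order, and N6-H6 has made 47% of its change in bond order. For the new bond, C5-H6 has made 47% of its change in bond order. Comparing the two breaking bonds, the blind forecast that C9-C5 would be further along than N6-H6 at the transition state holds: at the transition state, N6-H6 is less advanced than C9-C5. As for C9-N7, the calculation finds a C9-N7 bond order of 1.34 at the transition state. Where does the saddle point sit between the two sides? The transition state is central.

Now the energies. The climb comes out as a 72.0 kcal/mol barrier above the reactant. Verdict on the height: the blind forecast of 88.0 kcal/mol for the barrier came out 16.0 kcal/mol too high. Setting the two sides against each other yields a reaction energy that comes to 35.8 kcal/mol. For the way back there is a 36.2 kcal/mol reverse barrier above the separate products.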